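Which bonds have to be made and broken in `CC/[CH:2]=[N+:5](/C)[CH2-:6].CO/[CH:4]=[CH:8]/C>>CC[C@@H:2]1[N:5](C)[CH2:6][C@@H:8](C)[C@@H:4]1OC`?

As drawn, from left to right, this step is a 1,3-dipolar cycloaddition of an azomethine ylide to an alkene.

Two bonds form, C2-C4 and C6-C8. C2-N5 drops to a single bond, and C4-C8 drops to a single bond as well. No bond breaks as drawn.

What are the two molecules? The azomethine ylide is a chain of three atoms, C2, N5 and C6, with a double bond between C2 and N5, a formal positive charge on N5 and a formal negative charge on C6. The alkene has its double bond between C4 and C8, with its two substituents drawn trans to each other.

What sits at the reacting atoms? C2 carries an ethyl group and one hydrogen, N5 a methyl group, and C6 two hydrogens. C4 carries a methoxy group and one hydrogen, C8 a methyl group and one hydrogen.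

What comes out? The product is a neutral five-membered ring of C2, N5, C6, C8 and C4, drawn with defined stereocentres at C2, C4 and C8.

The barriers told here are electronic energies, all at B3LYP-D3(BJ)/def2-SVP; every structure stays as optimised in the gas phase; a solvent model changes the energy alone; every barrier is taken from the separated molecules. The path computed for this step runs through the endo saddle point, though the exo one is lower in energy. Endo and exo go by the alkene's methyl group here, and not by its ether group. For this step a barrier of 3.5 kcal/mol in the gas phase stands beside one of 5.2 kcal/mol in a conductor-like polarizable continuum model of acetonitrile; that makes a shift of +1.7 kcal/mol. Looking at all 112 counted steps of this class, the barrier shifts by a median of +2.4 kcal/mol, in eight of ten steps by +1.7 kcal/mol to +3.5 kcal/mol; this step is one of the counted; it lies at the lower edge of that span. For a further step that belongs to this class, to get the barrier in the conductor-like model of acetonitrile, add 2.4 kcal/mol to the one in the gas phase, the margin being 1.1 kcal/mol (so far does the span reach from its median); the margin tells how well the one medium's barrier can stand in for the other's, nothing on the continuum model's accuracy. For the step at hand, 3.5 kcal/mol plus 2.4 kcal/mol gives 5.9 kcal/mol, beside 5.2 kcal/mol computed in the conductor-like model of acetonitrile, so that 0.7 kcal/mol lies between the two, inside the margin; with nothing added the gap would be 1.7 kcal/mol.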